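Student: If a paper quotes one barrier for this acyl shift, how does that number differ between the levels it can be evaluated at?

Tutor: Let us begin with the structures as drawn. The reactant is `C[C:6](=O)[N:2](O)[C:4](N)=[O:7]`. Its central nitrogen N2 bears three things: a hydroxyl group, the acetyl carbon C6 with its methyl group and its own carbonyl oxygen, and the carbon C4. C4 in turn bears an amino group and the doubly bonded oxygen O7. The product is `C[C:6](=O)[O:7]/[C:4](N)=[N:2]/O`. There the acetyl group sits on O7, and N2 keeps its hydroxyl group.

Which bonds must change for that? N2-C6 breaks, and C6-O7 forms, so the acetyl group moves from nitrogen to oxygen within one molecule. In the drawings, N2-C4 rises to a double bond and C4-O7 drops to a single bond. The atoms that take part are N2, C4, O7 and C6, and at the saddle point these reacting atoms form a ring of four atoms.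

The saddle point and the minima on both sides of it were optimised at B3LYP-D3(BJ)/def2-SVP; every other level is an energy evaluation on those same structures. That leaves the questions open. How high is the climb at the level that found the geometries? What does each of the other levels give for it? And where does the product minimum lie relative to the reactant minimum?

A convention is needed before any energy: barriers are counted from the minimum at the reactant end of the path; unless something else is named they are given in electronic energy, in the gas phase, at B3LYP-D3(BJ)/def2-SVP.

For the acetyl transfer itself the calculation finds a 34.6 kcal/mol barrier in electronic energy above the minimum at the reactant end of the path at B3LYP-D3(BJ)/def2-SVP in the gas phase. For the two ends of the path it gives a reaction energy in electronic energy between the minima at the two ends of the path at B3LYP-D3(BJ)/def2-SVP in the gas phase that comes to 13.6 kcal/mol.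

Now take the same name without its dispersion term, same basis set. Here we meet a 34.5 kcal/mol barrier in electronic energy above the minimum at the reactant end of the path at B3LYP/def2-SVP//B3LYP-D3(BJ)/def2-SVP in the gas phase. As for the shift, set against B3LYP-D3(BJ)/def2-SVP, B3LYP/def2-SVP//B3LYP-D3(BJ)/def2-SVP moves the barrier, counted from the minimum at the reactant end of the path, by 0.1 kcal/mol, which counts as about the same, both in electronic energy in the gas phase. This level also yields a reaction energy in electronic energy between the minima at the two ends of the path at B3LYP/def2-SVP//B3LYP-D3(BJ)/def2-SVP in the gas phase that comes to 13.4 kcal/mol.

Next come the two levels with the other basis set. The first of them returns a 34.7 kcal/mol barrier in electronic energy above the minimum at the reactant end of the path at M06-2X/def2-TZVP//B3LYP-D3(BJ)/def2-SVP in the gas phase. In comparison, set against B3LYP-D3(BJ)/def2-SVP, M06-2X/def2-TZVP//B3LYP-D3(BJ)/def2-SVP moves the barrier, counted from the minimum at the reactant end of the path, by 0.1 kcal/mol, which counts as about the same, both in electronic energy in the gas phase. Between the minima it has a reaction energy in electronic energy between the minima at the two ends of the path at M06-2X/def2-TZVP//B3LYP-D3(BJ)/def2-SVP in the gas phase that comes to 9.6 kcal/mol.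

The remaining level assigns the step a 32.6 kcal/mol barrier in electronic energy above the minimum at the reactant end of the path at ωB97M-V/def2-TZVP//B3LYP-D3(BJ)/def2-SVP in the gas phase. Alongside that stands a reaction energy in electronic energy between the minima at the two ends of the path at ωB97M-V/def2-TZVP//B3LYP-D3(BJ)/def2-SVP in the gas phase that comes to 10.0 kcal/mol. And for its shift, set against B3LYP-D3(BJ)/def2-SVP, ωB97M-V/def2-TZVP//B3LYP-D3(BJ)/def2-SVP lowers the barrier, counted from the minimum at the reactant end of the path, by 2.0 kcal/mol, both in electronic energy in the gas phase.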